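A: On seeing `C#[C:4][C@H:5](N)[C@@H:2](N)[C:9](=O)O` and its two products, `N/[CH:5]=[CH:2]/N` and `C#[C:4][C:9](=O)O`, the forecaster thought of a carbon group handed across a two-carbon unit. The carboxyl carbon C9 leaves C2 and attaches to the alkyne carbon C4.

B: And the remaining changes as drawn?

A: C2-C9 breaks, C5-C4 breaks, C9-C4 forms, and C2-C5 rises to a double bond. The reacting atoms C2, C5, C4 and C9 close a ring of four atoms at the transition state.

B: What did the forecaster make of that ring?

A: The forecaster reasoned that a ring of this size would force poor overlap between the breaking and the forming sigma bonds. It expected no easy route through it, so the barrier should be very high.

B: Did the forecaster see anything that would soften the cost?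

A: The forecaster argued that the two amino groups would donate toward C2 as the carboxyl carbon departs. It thought that the alkyne carbon would accept the migrating carbon reasonably well. The forecaster concluded that these effects should bring the barrier down somewhat but could not remove the basic cost of the ring.

B: And the geometry?

A: The forecaster pictured C9 roughly midway between the atom it leaves and the atom it joins. Both of its contacts should then be long, the old one stretched and the new one still open. With breaking and forming expected to be roughly balanced, the forecaster judged that the transition state would be central.

B: Then to the optimised saddle point. Where does C9 stand relative to C4?

A: The new contact appears as C9-C4 measuring 1.86 Å at the transition state, on its way to C9-C4 measuring 1.45 Å at the product end of the path. The blind forecast of 2.20 Å for C9-C4 at the transition state is 0.34 Å longer than the calculated value.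

B: And the bond that C9 has to give up?

A: The path starts with C2-C9 measuring 1.53 Å at the reactant end of the path, and the saddle point has C2-C9 measuring 1.56 Å at the transition state. On that distance, the forecast of 2.10 Å for C2-C9 is 0.54 Å longer than the calculated value.

B: That leaves the third bond of the ring, C5-C4.

A: The calculation finds C5-C4 measuring 1.48 Å at the reactant end of the path and then C5-C4 measuring 2.32 Å at the transition state. Set beside its neighbour, C2-C9 at the transition state, 1.56 Å, is shorter than C5-C4, 2.32 Å.

B: Lengths are one gauge. How far have the bonds come in bond order?

A: A word on definitions: the bond orders are of Wiberg's kind, in the IAO basis and the charges are IAO charges, at B3LYP-D3(BJ)/def2-SVP. By that gauge C5-C4 has made 84% of its change in bond order at the transition state, while C9-C4 has made 54% of its change in bond order. For the carboxyl bond, C2-C9 has made 7% of its change in bond order.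

B: How does the sequence look along the whole path?

A: Along the path C2-C9 lags behind C5-C4, and along the path C2-C9 lags behind C9-C4. As for the form of the route, the path runs in two stages through a single transition state, with no minimum between them.

B: Do the charges on the separating pair move?

A: The alkyne carbon goes from -0.06 e on C4 at the reactant end of the path to -0.25 e on C4 at the transition state. Its former partner carries 0.00 e on C5 at the reactant end of the path and then 0.17 e on C5 at the transition state.

B: With three bonds so spread out, where does the saddle point lie overall?

A: On average the three forming and breaking bonds stand at 48% of their change in bond order. The blind forecast that the transition state would be central holds: the saddle point is central.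

B: Now the energies. Under which convention?

A: Throughout, the level is M06-2X/def2-TZVP//B3LYP-D3(BJ)/def2-SVP in the gas phase and the energies are given in electronic energy, unless something else is named; a barrier is counted from the minimum at the reactant end of the path. The two ends of the path are separated by a reaction energy of 24.6 kcal/mol in electronic energy between the minima at the two ends of the path at M06-2X/def2-TZVP//B3LYP-D3(BJ)/def2-SVP in the gas phase.

B: And the height of the saddle point, across the levels at hand?

A: The geometry level itself yields a 67.8 kcal/mol barrier in electronic energy above the minimum at the reactant end of the path at B3LYP-D3(BJ)/def2-SVP in the gas phase. A second functional returns a 69.2 kcal/mol barrier in electronic energy above the minimum at the reactant end of the path at ωB97M-V/def2-TZVP//B3LYP-D3(BJ)/def2-SVP in the gas phase. The reference value is a 70.4 kcal/mol barrier in electronic energy above the minimum at the reactant end of the path at M06-2X/def2-TZVP//B3LYP-D3(BJ)/def2-SVP in the gas phase.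

B: How does that stand against what was said beforehand?

A: For the barrier, the blind forecast of 63.0 kcal/mol for the barrier in electronic energy above the minimum at the reactant end of the path at M06-2X/def2-TZVP//B3LYP-D3(BJ)/def2-SVP in the gas phase lies 7.4 kcal/mol under the calculated value.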